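`C[CH2:9][OH:4].Brc1ccc([N:7]=[CH2:1])cc1`

A hydroxyl group and a methyl group sit on C9 of ethanol, `C[CH2:9][OH:4]`, and C9 also bears H9 and a further hydrogen. In the imine `Brc1ccc([N:7]=[CH2:1])cc1`, C1 is a methylene end double-bonded to N7, and N7 carries a benzene ring with a bromine atom para to it. The products are the aldehyde `C[CH:9]=[O:4]` and the amine `Brc1ccc([NH:7][CH3:1])cc1`. As drawn, from left to right, this step is an uncatalysed transfer of two hydrogens from an alcohol to an imine. The two hydrogens leave neighbouring atoms of the alcohol, O4 and C9, and arrive on neighbouring atoms of the imine, N7 and C1. H4 passes from O4 to N7: O4-H4 breaks and H4-N7 forms. H9 passes from C9 to C1: H9-C9 breaks and H9-C1 forms. C9-O4 rises to a double bond, which leaves C9 with the methyl group, one hydrogen and O4. C1-N7 drops to a single bond; C1 ends as a methyl group on N7, and N7 bears the former H4, that methyl group and the ring. Every structure stays as optimised in the gas phase; a solvent model changes the energy alone; each barrier stands above the separated molecules; the level is B3LYP-D3(BJ)/def2-SVP throughout, and the kind of energy is electronic. For this step a barrier of 15.8 kcal/mol in the gas phase stands beside one of 16.8 kcal/mol in a conductor-like polarizable continuum model of toluene; that makes a shift of +1.0 kcal/mol. With 167 steps of this class counted, the shift of the barrier has +0.8 kcal/mol as its median and +0.4 kcal/mol to +1.1 kcal/mol as the span of eight in ten; this step, itself counted, lies within that span. Where a further step of this class comes in, to get the barrier in the conductor-like model of toluene, add 0.8 kcal/mol to the one in the gas phase; the margin on that is 0.4 kcal/mol (so far does the span reach from its median); the margin speaks of the shift alone and leaves open whether the continuum model is right. Worked through for this step, 15.8 kcal/mol plus 0.8 kcal/mol equals 16.6 kcal/mol, while the conductor-like model of toluene gives 16.8 kcal/mol; the gap, 0.2 kcal/mol, lies inside the margin; without the 0.8 kcal/mol of the rule the gap is 1.0 kcal/mol. With the geometries unchanged, a better level, ωB97M-V/def2-TZVP, gives this step a gas-phase barrier of 27.2 kcal/mol.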